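`c1csc([C:1]#[N+:6][O-:8])c1.N#CC[CH:5]=[CH2:7]`

Look at the two partners before anything else. On one side, C1 carries a thiophene ring, joined through the ring carbon next to sulfur. C1 is triple-bonded to N6, which has a formal positive charge, and N6 is bonded to O8, which has a formal negative charge. On the other side stands a terminal alkene: C7 is a bare methylene end, while C5 carries a methylene group bearing the cyano group. Here is the step as drawn: `c1csc([C:1]#[N+:6][O-:8])c1.N#CC[CH:5]=[CH2:7]>>N#CC[C@H:5]1[O:8][N:6]=[C:1](c2cccs2)[CH2:7]1`.

The step drawn here, read from left to right, is a 1,3-dipolar cycloaddition of a nitrile oxide to an alkene.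

What has to change? Two bonds form, C1-C7 and O8-C5, while C1-N6 drops to a double bond and C7-C5 drops to a single bond. In the product, C1, N6, O8, C5 and C7 make up a ring of five atoms.

The saddle point and the minima on both sides were optimised at B3LYP-D3(BJ)/def2-SVP, and every other level here is a single point on those structures. How high is the barrier, then, and how far does its number differ from level to level? The setting, unless another is named: electronic energy, B3LYP-D3(BJ)/def2-SVP, the gas phase, with a barrier measured from the separated molecules.

Start with the level of the geometry, where the calculation finds a 7.2 kcal/mol barrier at B3LYP-D3(BJ)/def2-SVP in the gas phase, in electronic energy, above the separated molecules. Now take the first single point: this saddle point carries a 12.7 kcal/mol barrier at B3LYP/6-31G(d)//B3LYP-D3(BJ)/def2-SVP in the gas phase, in electronic energy, above the separated molecules. Change the name of the method and the basis set, and you read an 11.8 kcal/mol barrier at ωB97X-D/6-311+G(d,p)//B3LYP-D3(BJ)/def2-SVP in the gas phase, in electronic energy, above the separated molecules. Keep that name, change the basis set again, and you have a 13.5 kcal/mol barrier at ωB97X-D/def2-TZVP//B3LYP-D3(BJ)/def2-SVP in the gas phase, in electronic energy, above the separated molecules.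

What about the product against the reactants? The level of the geometry has a -46.1 kcal/mol reaction energy at B3LYP-D3(BJ)/def2-SVP in the gas phase, in electronic energy, between the separate, relaxed molecules of the two sides. The first single point brings a -44.4 kcal/mol reaction energy at B3LYP/6-31G(d)//B3LYP-D3(BJ)/def2-SVP in the gas phase, in electronic energy, between the separate, relaxed molecules of the two sides. The second brings a -50.4 kcal/mol reaction energy at ωB97X-D/6-311+G(d,p)//B3LYP-D3(BJ)/def2-SVP in the gas phase, in electronic energy, between the separate, relaxed molecules of the two sides. The third brings a -48.9 kcal/mol reaction energy at ωB97X-D/def2-TZVP//B3LYP-D3(BJ)/def2-SVP in the gas phase, in electronic energy, between the separate, relaxed molecules of the two sides.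

Now set each barrier beside the one from the level of the geometry, in the same order. Going from B3LYP-D3(BJ)/def2-SVP to B3LYP/6-31G(d)//B3LYP-D3(BJ)/def2-SVP, in electronic energy in the gas phase, raises the barrier, counted from the separated molecules, by 5.5 kcal/mol. For the second single point, going from B3LYP-D3(BJ)/def2-SVP to ωB97X-D/6-311+G(d,p)//B3LYP-D3(BJ)/def2-SVP, in electronic energy in the gas phase, raises the barrier, counted from the separated molecules, by 4.6 kcal/mol. And for the third, going from B3LYP-D3(BJ)/def2-SVP to ωB97X-D/def2-TZVP//B3LYP-D3(BJ)/def2-SVP, in electronic energy in the gas phase, raises the barrier, counted from the separated molecules, by 6.3 kcal/mol.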